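For the step `[Cl:3][C:2][Cl:5].C1COC(C[C:8]#[CH:1])O1>>C1COC(C[C:8]2=[CH:1][C@@:2]2([Cl:3])[Cl:5])O1`, which bonds change, and what barrier does the calculation give for it? Two bonds have to be made, C2-C1 and C2-C8, and C1-C8 drops from a triple bond to a double bond. The step drawn here, read from left to right, is an addition of a singlet carbene to an alkyne (a cyclopropene forms).

Of the bonds that have to be broken, the drawing has none: Cl3-C2 and C2-Cl5 are single bonds on both sides of the arrow, and every atom of the two reactants reappears in the one product. The carbene is dichlorocarbene, `[Cl:3][C:2][Cl:5]`. Its carbon, C2, carries Cl3 and Cl5 and nothing else, and it is drawn uncharged. The other reactant is `[CH:1]#[C:8]CC1OCCO1`, a terminal alkyne whose triple bond joins C1 and C8. C1 stands at the end of the chain and bears one hydrogen. C8 bears a methylene group, and this group leads to a carbon of a five-membered dioxolane ring, which holds two oxygens and three carbons. That ring carbon stands between the two oxygens and carries one hydrogen. The methylene group and the dioxolane ring lie outside the bonds that change, and they are drawn alike in reactant and product. The product, `[Cl:3][C:2]1([Cl:5])[CH:1]=[C:8]1CC1OCCO1`, has a new three-membered ring of C1, C8 and C2, with the double bond C1-C8 inside it; C2 now bears both chlorines, C1 keeps its hydrogen and C8 keeps the methylene group.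

On geometries from B3LYP-D3(BJ)/def2-SVP throughout: electronic energies in the gas phase, with barriers from the complex of the two partners. The barriers here count from the complex to which the two molecules first bind: at B3LYP-D3(BJ)/def2-SVP it lies 7.0 kcal/mol below them, and from them the barrier would read -5.9 kcal/mol, a negative number. Keep basis-set superposition in mind: with a double-zeta basis, partners that sit close use each other's basis functions, so the complex and the saddle point both come out a few kcal/mol too low relative to the separated molecules. At B3LYP-D3(BJ)/def2-SVP this step's barrier is 1.1 kcal/mol, at ωB97M-V/def2-TZVP 4.0 kcal/mol: a move by +2.9 kcal/mol. The class's own record, 111 steps computed alike: a median move of +3.5 kcal/mol, eight of ten from +2.4 kcal/mol to +5.5 kcal/mol: this step lies inside that span. What to allow for on a next step of this class computed alike: 2.0 kcal/mol around the barrier at B3LYP-D3(BJ)/def2-SVP with the class's median added, as in eight of ten or more of these steps. On this step itself 1.1 kcal/mol with the median added gives 4.6 kcal/mol, 0.6 kcal/mol from the 4.0 kcal/mol at ωB97M-V/def2-TZVP: within that allowance; with nothing added the two barriers lie 2.9 kcal/mol apart; this step is itself among the 111 steps counted.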